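`C[C@:7]1([CH:1]=O)[CH:9]=[CH:4][CH:2]=[C:6]1c1ccc([N+](=O)[O-])cc1`

Which of the two has to be made and which has to be broken, C1-C6 or C1-C7? Read it off the reaction as drawn: `C[C@:7]1([CH:1]=O)[CH:9]=[CH:4][CH:2]=[C:6]1c1ccc([N+](=O)[O-])cc1>>C[C:7]1=[CH:9][CH:4]=[CH:2][C@@:6]1(c1ccc([N+](=O)[O-])cc1)[CH:1]=O`. The step drawn here, read from left to right, is a [1,5]-sigmatropic shift of an acyl group around a cyclopentadiene ring.

Start with the left side. You have a five-membered carbon ring, and its atoms run C7, C9, C4, C2, C6 and back to C7. What does C7 carry? Four different things: a methyl group, the formyl group through C1, and its two ring neighbours C9 and C6. That makes C7 the one saturated ring atom and, as drawn, a stereocentre. C1 is the formyl carbon, bonded to one hydrogen and doubly bonded to oxygen. Where are the double bonds of the ring? They are C4-C9 and C6-C2, joined through the single bond C2-C4. C6 carries a para-nitrophenyl group, and C2, C4 and C9 each carry one hydrogen.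

Now the changes. C1-C7 breaks, and the new bond C1-C6 forms. The ring bond between C6 and C7 is drawn single on both sides. And the double bonds? C6-C2 drops to a single bond, and so does C4-C9. C7-C9 rises to a double bond, and so does C2-C4.

What is new in the product? C6 is now the saturated ring atom and the stereocentre, bearing the para-nitrophenyl group and the formyl group, and C7 is a doubly bonded ring carbon bearing the methyl group.

Counted from the reactant at its lowest located minimum; in this class one molecule passes through the saddle point; all at B3LYP-D3(BJ)/def2-SVP, geometries and harmonic frequencies too, as an ideal gas at 298.15 K and 1 atm. From electronic to Gibbs free energy a barrier adds three changes: zero-point energy, thermal enthalpy, and entropy times minus the temperature. This reaction's barrier: 17.5 kcal/mol in electronic energy, 16.9 kcal/mol in free energy; the correction is -0.6 kcal/mol. Over 145 counted reactions of the class: a median of -0.6 kcal/mol, -1.4 kcal/mol to +0.1 kcal/mol for four in five; here it lies inside that range. A margin of 0.8 kcal/mol around the electronic barrier less 0.6 kcal/mol took in at least four in five of these reactions: keep it for a further reaction. 17.5 kcal/mol less 0.6 kcal/mol leaves 16.9 kcal/mol; computed: 16.9 kcal/mol; the gap, 0.0 kcal/mol, lies inside the margin.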